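Question: for the step `C#[C:7][CH2:5][O:9][C:1](=O)C(N)=O>>[O:9]=[CH2:5].C#[C:7][C:1](=O)C(N)=O`, what would somebody estimate from the structures alone for the barrier, for the lengths of C1-C7 and C1-O9 at the transition state and for the position of that transition state on the path, and what does the calculation give for each item?

The forecaster could see the drawn structures, the list of bonds that change, the method and the medium. It could see no energy, no length, no bond order and no charge. The structures say this. The reactant `C#[C:7][CH2:5][O:9][C:1](=O)C(N)=O` is an ester in which O9 joins the methylene carbon C5 to the acyl carbon C1. C5 in turn carries the inner alkyne carbon C7, and C1 carries an amide carbonyl group next to its own carbonyl oxygen. In the products, C5 and O9 leave as `[CH2:5]=[O:9]`, and the acyl group sits on the alkyne in `C#[C:7][C:1](=O)C(N)=O`. So C1-C7 forms, while C5-C7 breaks and C1-O9 breaks. The four reacting atoms C1, O9, C5 and C7 make up a ring of four atoms at the transition state.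

From that ring the forecaster reasoned toward the barrier. It reasoned that the bonding electrons would have to pass through a tight arrangement with poor overlap. The forecaster concluded that such a rearrangement would be thermally expensive. The forecaster thought that the neighbouring amide carbonyl group would make C1 a good electrophilic centre, which should help the new carbon-carbon bond. It thought that the alkyne at C7 could steady some of the developing separation of charge. In the forecaster's view neither feature would rescue the four-centre geometry. The forecaster argued that the new carbonyl bond of the leaving fragment would supply driving force, but that this help would arrive only once the ring had begun to open.

For the lengths, the forecaster expected C1-O9 to be stretched but still partly intact at the transition state. It expected C1-C7 to be still long there, since carbon-carbon bonds were thought to form over a greater distance than carbon-oxygen bonds break. The forecaster judged that bond making and bond breaking would be about equally advanced, and that the transition state should therefore lie in the middle of the path.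

Now to the calculated structure. The saddle point is marked by a single imaginary frequency of 572i cm-1. The new bond starts as an open gap in the reactant, and the optimised saddle point has a C1-C7 distance of 1.66 Å at the transition state, against a C1-C7 distance of 1.45 Å at the product end of the path. The blind forecast of 2.05 Å for C1-C7 at the transition state is 0.39 Å longer than the calculated value. The ester bond comes next: it starts with a C1-O9 distance of 1.36 Å at the reactant end of the path, and the saddle point shows a C1-O9 distance of 1.98 Å at the transition state. On this second length, the forecast of 1.90 Å for C1-O9 is 0.08 Å shorter than the calculated value and counts as a hit. The third bond of the ring goes from a C5-C7 distance of 1.46 Å at the reactant end of the path to a C5-C7 distance of 1.67 Å at the transition state.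

How high is the climb? A word on conventions comes before the energy: what follows is electronic energy at ωB97M-V/def2-TZVP on geometries from B3LYP-D3(BJ)/def2-SVP in the gas phase wherever nothing else is named, with each barrier counted from the minimum at the reactant end of the path. The calculation finds a 77.6 kcal/mol barrier in electronic energy above the minimum at the reactant end of the path at ωB97M-V/def2-TZVP//B3LYP-D3(BJ)/def2-SVP in the gas phase. The blind forecast of 58.0 kcal/mol for the barrier in electronic energy above the minimum at the reactant end of the path at ωB97M-V/def2-TZVP//B3LYP-D3(BJ)/def2-SVP in the gas phase lies 19.6 kcal/mol under the calculated value.

What remains is how far the bonds have come at the top. For this question, the charges are IAO charges and the bond orders are of Wiberg's kind, in the IAO basis, at B3LYP-D3(BJ)/def2-SVP. At the saddle point, C1-C7 has made 61% of its change in bond order at the transition state, and C1-O9 has made 71% of its change in bond order. For the bond between the methylene carbon and the alkyne, C5-C7 has made 34% of its change in bond order. On average the three forming and breaking bonds stand at 55% of their change in bond order. As to the place of the saddle point on the path, the blind forecast that the transition state would be central holds: this is a central transition state.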